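Which groups sit at the reacting atoms in `COc1cccc([C@:3]2(C(F)(F)F)[CH2:8][C:9](=O)[O:7]2)c1>>COc1cccc([C:3](C(F)(F)F)=[O:7])c1.O=[C:9]=[CH2:8]`? C3 bears a trifluoromethyl group and a phenyl ring with a methoxy group meta to the point of attachment; its other two bonds go to C8 and O7. It carries no hydrogen and is the one stereocentre of the molecule. C8 is a methylene carbon between C3 and C9. C9 bears a doubly bonded oxygen outside the ring and a single bond to O7, so C9 and O7 make up the ester group of the lactone. The ring of the reactant has four atoms: C3, C8, C9 and O7. No atom in the drawn structures carries a formal charge.

As drawn, from left to right, this step is a [2+2] cycloreversion of a beta-lactone to a ketene and a carbonyl compound.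

Which bonds change, and between which atoms? Two bonds of that ring break, C8-C3 and O7-C9, and these two share no atom. The remaining two ring bonds persist: C8-C9 rises to a double bond, and C3-O7 rises to a double bond. No bond of the trifluoromethyl group, the phenyl ring or the methoxy group changes, and the two hydrogens stay on C8.

What is new in the products? The ring is gone, and two separate molecules stand in its place: `COc1cccc([C:3](C(F)(F)F)=[O:7])c1`, whose C3 is now a carbonyl carbon and no longer a stereocentre, and the ketene `O=[C:9]=[CH2:8]`, whose C9 now bears two double bonds.

The geometries come from B3LYP-D3(BJ)/def2-SVP; the barriers, electronic energies in the gas phase, count from the reactant at its lowest located minimum. +7.4 kcal/mol: by so much this step's barrier moves from B3LYP-D3(BJ)/def2-SVP, 52.3 kcal/mol, to ωB97M-V/def2-TZVP, 59.7 kcal/mol. In its class, 161 steps computed alike, the same change comes to +5.4 kcal/mol in the median and to between +3.5 kcal/mol and +7.9 kcal/mol in eight of ten: this step lies inside that span. In eight of ten or more of these steps the class's median, added to the barrier at B3LYP-D3(BJ)/def2-SVP, gave the barrier at ωB97M-V/def2-TZVP to within 2.5 kcal/mol: on a next step of the class computed alike allow for that much. On this step itself 52.3 kcal/mol with the median added gives 57.7 kcal/mol, 2.0 kcal/mol from the 59.7 kcal/mol at ωB97M-V/def2-TZVP: within that allowance.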